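`CC(=O)c1ccc([C:9](=O)[O:8]/[CH:2]=[CH:3]\[C:6](C)=[O:7])cc1`

O7-C9 has to form and O8-C9 has to break: those are the two bonds made and broken in this step. What does that do to the molecule? The carbonyl carbon C9 starts out on O8, the ester oxygen, and ends up on O7, the ketone oxygen at the other end of the chain. Now look at what happens along that chain. C6-C3 rises to a double bond and C2-O8 rises to a double bond, while O7-C6 drops to a single bond and C3-C2 drops to a single bond. The old ketone end becomes the new enol ester, and the old ester end becomes an aldehyde. You can follow every atom in `CC(=O)c1ccc([C:9](=O)[O:8]/[CH:2]=[CH:3]\[C:6](C)=[O:7])cc1>>CC(=O)c1ccc([C:9](=O)[O:7]/[C:6](C)=[CH:3]\[CH:2]=[O:8])cc1`.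

Now for the change. The two reactants are `C[C:6](=[O:7])/[CH:3]=[CH:2]\[O:8][C:9](=O)c1ccc(C(C)=O)cc1` and `COc1ccc([C:9](=O)[O:8]/[CH:2]=[CH:3]\[C:6](C)=[O:7])cc1`. One member carries a 4-acetylphenyl group on C9, the other a 4-methoxyphenyl group. Where does that put the change? On C9 itself, the atom that gains one bond and loses another. The acetyl or methoxy group stands para to C9 on the ring, and the two molecules differ in nothing else.

That leaves you with three questions. How high is the barrier in each member? What does each transition state look like? Where does the step end?

Take the height. A word on the energies comes before any number: barriers are counted from the reactant at its lowest located minimum; unless something else is named they are given in electronic energy, in the gas phase, at ωB97M-V/def2-TZVP//B3LYP-D3(BJ)/def2-SVP. For this pair, going from the 4-acetylphenyl member to the 4-methoxyphenyl member raises the barrier in electronic energy above the reactant at its lowest located minimum at ωB97M-V/def2-TZVP//B3LYP-D3(BJ)/def2-SVP in the gas phase by 1.7 kcal/mol, from 20.0 kcal/mol to 21.7 kcal/mol.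

Next, you look inside the two transition states. For everything that follows on bonds and charges, the bond orders are of Wiberg's kind, in the IAO basis and the charges are IAO charges, at B3LYP-D3(BJ)/def2-SVP. Both changing bonds meet at C9, the atom that carries the group. How far has O7-C9 come in each member? How far has O8-C9 gone? What charge sits on O7, on O8 and on C9? The two members are about the same in the share of its change in bond order that O7-C9 has made, the share of its change in bond order that O8-C9 has made, the charge on O7, the charge on O8 and the charge on C9, all at the transition state.

And where on the path does the saddle point lie? The transition state is central in both members.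

As for where the step ends, the reaction energy in electronic energy between the separate, relaxed molecules of the two sides at ωB97M-V/def2-TZVP//B3LYP-D3(BJ)/def2-SVP in the gas phase for the 4-acetylphenyl member, 5.4 kcal/mol, and that for the 4-methoxyphenyl member, 5.6 kcal/mol, are about the same.

Finally, lay this next to the barriers you saw above: the barrier in electronic energy above the reactant at its lowest located minimum at B3LYP-D3(BJ)/def2-SVP in the gas phase for the 4-methoxyphenyl member, 20.4 kcal/mol, is higher than that for the 4-acetylphenyl member, 18.9 kcal/mol.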